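Notes to self on this saddle point.

In the reactant `c1ccc([C:8]2([N+:9](=[O:6])[O-:1])CCC[CH2:4]2)cc1`, C8 is a carbon of a five-membered ring, and it carries both the phenyl group and the nitro group, with N9 as the nitrogen and O1 and O6 as its oxygens. C4, the ring neighbour of C8, is a methylene carbon and holds H4. The whole step as drawn is `c1ccc([C:8]2([N+:9](=[O:6])[O-:1])CCC[CH2:4]2)cc1>>[O:6]=[N:9][OH:1].c1ccc([C:8]2=[CH:4]CCC2)cc1`. Reading across the arrow: H4-O1 forms; H4-C4 breaks; C8-N9 breaks; C4-C8 rises to a double bond. The drawn products are `O=NO` and `[CH:4]1=[C:8](c2ccccc2)CCC1`, and the phenyl group stays on C8.

As drawn, from left to right, this step is a five-centre loss of nitrous acid from a nitroalkane.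

The saddle point and the minima on both sides were optimised at B3LYP-D3(BJ)/def2-SVP, and every other level here is a single point on those geometries. How high is the barrier on that geometry's own level? What does each other level give for this same saddle point? How far does each of those numbers stand from the first one?

What follows is electronic energy at B3LYP-D3(BJ)/def2-SVP in the gas phase, with each barrier counted from the reactant at its lowest located minimum, wherever nothing else is named. The calculation gives a 36.4 kcal/mol barrier above the reactant at its lowest located minimum, in electronic energy at B3LYP-D3(BJ)/def2-SVP in the gas phase.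

Now the other levels, one name at a time. First comes a 45.6 kcal/mol barrier above the reactant at its lowest located minimum, in electronic energy at M06-2X/6-31G(d)//B3LYP-D3(BJ)/def2-SVP in the gas phase. Next stands a 37.4 kcal/mol barrier above the reactant at its lowest located minimum, in electronic energy at PBE0-D3(BJ)/def2-TZVP//B3LYP-D3(BJ)/def2-SVP in the gas phase. Two levels remain, one functional with two basis sets. The first of this pair has a 42.7 kcal/mol barrier above the reactant at its lowest located minimum, in electronic energy at ωB97X-D/def2-SVP//B3LYP-D3(BJ)/def2-SVP in the gas phase. The second has a 39.9 kcal/mol barrier above the reactant at its lowest located minimum, in electronic energy at ωB97X-D/6-311+G(d,p)//B3LYP-D3(BJ)/def2-SVP in the gas phase.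

What lies between the two sides of the arrow, taken as separate molecules? The starting entry is a reaction energy of 21.2 kcal/mol between the separate, relaxed molecules of the two sides, in electronic energy at B3LYP-D3(BJ)/def2-SVP in the gas phase. In the same sequence, first comes a reaction energy of 22.1 kcal/mol between the separate, relaxed molecules of the two sides, in electronic energy at M06-2X/6-31G(d)//B3LYP-D3(BJ)/def2-SVP in the gas phase. Next stands a reaction energy of 19.8 kcal/mol between the separate, relaxed molecules of the two sides, in electronic energy at PBE0-D3(BJ)/def2-TZVP//B3LYP-D3(BJ)/def2-SVP in the gas phase. The pair then has a reaction energy of 23.9 kcal/mol between the separate, relaxed molecules of the two sides, in electronic energy at ωB97X-D/def2-SVP//B3LYP-D3(BJ)/def2-SVP in the gas phase. Its second member has a reaction energy of 19.9 kcal/mol between the separate, relaxed molecules of the two sides, in electronic energy at ωB97X-D/6-311+G(d,p)//B3LYP-D3(BJ)/def2-SVP in the gas phase.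

Back to the barrier, and how far each level stands from the geometry's own. Taking the sequence again, in electronic energy in the gas phase, the change from B3LYP-D3(BJ)/def2-SVP to M06-2X/6-31G(d)//B3LYP-D3(BJ)/def2-SVP raises the barrier, counted from the reactant at its lowest located minimum, by 9.2 kcal/mol. With the first basis set of the pair, in electronic energy in the gas phase, the change from B3LYP-D3(BJ)/def2-SVP to ωB97X-D/def2-SVP//B3LYP-D3(BJ)/def2-SVP raises the barrier, counted from the reactant at its lowest located minimum, by 6.3 kcal/mol. With the second basis set, in electronic energy in the gas phase, the change from B3LYP-D3(BJ)/def2-SVP to ωB97X-D/6-311+G(d,p)//B3LYP-D3(BJ)/def2-SVP raises the barrier, counted from the reactant at its lowest located minimum, by 3.5 kcal/mol.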